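`O=[N+]([O-])c1ccc([C:8]#[N+:6][O-:1])cc1.COC(=O)[C:2]#[C:9]C(F)(F)F`

The ring to hold in mind is the one the reacting atoms make at the saddle point, five atoms, C8, N6, O1, C9 and C2, in this reaction: `O=[N+]([O-])c1ccc([C:8]#[N+:6][O-:1])cc1.COC(=O)[C:2]#[C:9]C(F)(F)F>>COC(=O)[c:2]1[c:8](-c2ccc([N+](=O)[O-])cc2)[n:6][o:1][c:9]1C(F)(F)F`. Three of those atoms come from the nitrile oxide `O=[N+]([O-])c1ccc([C:8]#[N+:6][O-:1])cc1`: C8 is triply bonded to N6, N6 is singly bonded to O1, and there is a formal plus on N6 and a formal minus on O1. C8 also carries a benzene ring, and the nitro group stands para to C8 on that ring. The other two atoms come from the alkyne `COC(=O)[C:2]#[C:9]C(F)(F)F`: C2 bears the methyl ester group, C9 bears the trifluoromethyl group, and C2-C9 is a triple bond as drawn.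

Now join the ends. C8 bonds to C2 and O1 bonds to C9, so C8-C2 and O1-C9 are the two new bonds, and they form in the same step. Going round the product `COC(=O)[c:2]1[c:8](-c2ccc([N+](=O)[O-])cc2)[n:6][o:1][c:9]1C(F)(F)F` as drawn, the ring reads O1, N6, C8, C2, C9 and back to O1, a five-membered ring. The formal charges on N6 and O1 are gone in that structure. Each carbon keeps its substituent, so the ester group stands next to the carbon with the benzene ring, and the trifluoromethyl group stands on the carbon next to O1. The nitro group, the ester group and the trifluoromethyl group stay intact as drawn. No hydrogen moves, and every atom of both reactants ends up in the one product.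

How high is the barrier to this ring closure?

Each number in a solvent rests on single points at the gas-phase geometries, in electronic energy at B3LYP-D3(BJ)/def2-SVP, and is set against the gas phase; the barrier is counted from the complex of the two partners; up to 0.5 kcal/mol counts as about the same. For this step the calculation finds a barrier of 13.7 kcal/mol in the gas phase. In the conductor-like model acetonitrile raises the barrier by 0.2 kcal/mol and toluene raises it by 0.1 kcal/mol: both count as about the same as in the gas phase. C8 is the carbon that links the benzene ring to the new five-membered ring. In SMD acetonitrile raises the barrier by 0.5 kcal/mol and toluene raises it by 0.5 kcal/mol: both count as about the same as in the gas phase. In the product as drawn, O1 is bonded to N6 and C9. The conductor-like model and SMD lie within 0.5 kcal/mol of each other in the barrier, for each solvent. By charge is meant the IAO charge. The labelled atoms are C8, N6 and O1 of the nitrile oxide and C2 and C9 of the alkyne; at them C8-C2 and O1-C9 form, C8-N6 and C2-C9 go from triple bonds as drawn to bonds of the new ring, and N6-O1 is drawn single on both sides. At the transition state the labelled atoms bear about as much charge, signs aside, as at the reactant end of the path. Take 100 steps computed alike whose labelled atoms bear about as much charge, signs aside, at the transition state: acetonitrile in the conductor-like model lowers the barrier in 55 of them, leaves it about the same in 33 and raises it in 12; this step is among the 33 with about the same barrier; in SMD acetonitrile leaves this step's barrier about the same.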